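Start at the reactant end of the path, with every bond still as drawn, and take the whole reaction in view: `Cc1ccc(/[CH:6]=[CH:3]/[CH2:2][O:1][C:7](C(Cl)(Cl)Cl)=[NH:8])cc1>>Cc1ccc([C@H:6]([CH:3]=[CH2:2])[NH:8][C:7](C(Cl)(Cl)Cl)=[O:1])cc1`.

As drawn, from left to right, this step is a [3,3]-sigmatropic rearrangement of an allylic imidate to an amide (the Overman type).

Read the left side along its chain, beginning at the oxygen. O1 links two carbons, C2 and C7. C2 is a methylene carbon with two hydrogens, and it is joined to C3. C3 carries one hydrogen and is joined to C6 by a double bond, drawn trans. C6 carries one hydrogen and a para-tolyl group, a benzene ring with a methyl group on the ring carbon opposite the point of attachment. C7 is the carbon of the imidate group. It carries a trichloromethyl group and is double-bonded to N8, and N8 carries one hydrogen.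

Now read the right side. C6 carries its hydrogen, the para-tolyl group, C3 and N8, four different groups, and it is drawn with one definite configuration. C3 and C2 make up a vinyl group with a methylene end at C2. C7 is the carbonyl carbon of an amide, with O1 as the carbonyl oxygen, and it still carries the trichloromethyl group. N8 keeps its hydrogen and links C7 to C6. Both sides hold the same atoms, so nothing enters and nothing leaves.

One bond forms and one breaks. N8-C6 forms, joining the nitrogen to the carbon that bears the para-tolyl group. O1-C2 breaks, freeing the methylene carbon from the oxygen. The double bonds shift as well. C3-C6 drops to a single bond and C2-C3 rises to a double bond, so the alkene moves one position along the chain. N8-C7 drops to a single bond and C7-O1 rises to a double bond, so the double bond of the imidate group passes from nitrogen to oxygen. The reacting atoms thus carry the para-tolyl group at C6 and the trichloromethyl group at C7, and otherwise only hydrogens at C2, C3 and N8.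

At the saddle point the reacting atoms O1, C2, C3, C6, N8 and C7 form a ring of six atoms, and in the calculation that ring is a chair, lying roughly as in the chair form of cyclohexane.

How far a bond has come means the share that it has made of its change in Wiberg bond order between the path's two ends; energies are electronic, at B3LYP-D3(BJ)/def2-SVP, in the gas phase, counted from the minimum at the reactant end of the path. The barrier comes to 28.1 kcal/mol, the reaction energy to -13.3 kcal/mol. At the saddle point N8-C6 measures 2.28 Å (bond order 0.25) and O1-C2 measures 2.08 Å (bond order 0.30). There the two forming and breaking bonds have come 46% of their way on the mean; in its class, 221 steps computed alike, the median is 44% and eight of ten lie between 41% and 47%: this step lies at the upper edge of that span, within a point of its end. Of these steps the half with a reaction energy of -20.4 kcal/mol or under has its saddle points at a median of 43%, the other half at 46%: 3 points apart, the more downhill half the less far along, but step by step the tie is weak (a correlation of +0.46 between reaction energy and progress; under +0.50): in this class the two halves do not part clearly; this step is of the less downhill half. Beside two other classes computed alike, from the most downhill on, each with its median reaction energy and the median of how far the bonds have come at its saddle points: 105 steps of the kind a 1,3-dipolar cycloaddition of a carbonyl oxide to an alkene: -52.4 kcal/mol, 21%; this step's own class, 221 steps: -20.4 kcal/mol, 44%; 227 steps of the kind a loss of carbon monoxide from a pyrrole-2,3-dione to an imidoylketene: +38.0 kcal/mol, 74%. Over the steps of this step's class the bond in N8-C6's place is the further along at the saddle point in 0 of every 100, the one in O1-C2's place in 94; in 6 the two are level or no call can be made; in this step O1-C2 is the further along. Eight of ten or more of the steps of this step's class keep within 3 points of its median; allow for as much on a next step of the class. At the more reliable ωB97M-V/def2-TZVP the median reaction energy for the loss of carbon monoxide from a pyrrole-2,3-dione to an imidoylketene would be about +29 kcal/mol in place of +38.0 kcal/mol.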